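The forecaster could see the structures of the step and the bonds that change in it, and it could see no computed number. The step as drawn is `s1c(-c2ccc(C#CC([NH2+:8][C@@:10](Oc3ccccc3)(OC(C)(C)C)[O-:2])(C)C)cc2)nc(C)c1/C(C)=N/NC1NCCN=1.[O:1]=[c:9]1[nH:6]cccc1>>C1CNC(N/N=C(\C)c2sc(-c3ccc(C#CC(C)(C)[NH:8][C@:10]([OH:2])(OC(C)(C)C)Oc4ccccc4)cc3)nc2C)=N1.c1cc[c:9]([OH:1])[n:6]c1`. The change drawn is a proton relay by way of 2-pyridone which converts a zwitterionic tetrahedral adduct into the neutral form.

In the substrate, N8 carries two hydrogens and a formal positive charge, and O2 carries a formal negative charge. Both atoms are bonded to C10, which also bears a phenoxy group and a tert-butoxy group. The partner is the pyridone, a ring of six atoms with H6 on N6 and with O1 on C9. Four bonds to hydrogen change: O2-H6 and H8-O1 form, while N8-H8 and N6-H6 break. In the products the formal charges on N8 and O2 are gone. O2 bears the former H6, N8 keeps one hydrogen, and the pyridone has become the hydroxypyridine, with the former H8 on O1 and with no hydrogen on N6.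

The forecaster reasoned that the charges on N8 and O2 would have nothing to stabilise them in the gas phase. It thought that the alkoxide on C10 would be an extremely strong base and that the ammonium on N8 would be a strong acid. The forecaster expected the two transfers to be concerted but asynchronous. The forecaster reasoned that O2 would pull H6 first and that H6 would lie largely on O2 at the saddle point. It reasoned that O1 would then become basic enough to strip H8 from N8. The forecaster expected H8 to be shared at the saddle point, with H8-O1 only partly formed. It argued that the barrier would need only a little heavy-atom reorganisation and ring tightening.

A neural network potential named OrbMol v2 supplied geometries and energies. Gas-phase electronic energy is meant, counted from the path's first minimum; in that minimum the molecules form a single complex. The calculation arrives at a barrier that comes to 5.8 kcal/mol. The blind forecast of 3.0 kcal/mol for the barrier lay 2.8 kcal/mol too low. The step carries a reaction energy of -2.1 kcal/mol between the minima at either end, with the products together as one complex. The start is one located arrangement of the partners, in one conformer, which need not be the lowest.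

The geometry comes next. The reactant side has an N8-H8 separation of 1.05 Å at the reactant end of the path and an N6-H6 distance of 1.04 Å at the reactant end. N8-H8 at the transition state, 1.35 Å, is longer than N6-H6, 1.14 Å. Wiberg bond orders come from GFN2-xTB. For those two bonds the saddle point has a bond order of 0.39 for N8-H8 in the transition state and a bond order of 0.61 for N6-H6. For the two bonds that form, it has a bond order of 0.27 for O2-H6 and a bond order of 0.48 for H8-O1. Among the carbon-oxygen bonds, the same structure has a bond order of 1.19 for C10-O2 and a bond order of 1.30 for O1-C9.

The product side has O2-H6 at 1.00 Å at the path's end and an H8-O1 distance of 0.99 Å at the path's end. Between these pictures, the saddle point has O2-H6 measuring 1.37 Å in the transition state. The forecast of 1.12 Å for O2-H6 lay 0.25 Å too short. The other forming bond shows H8-O1 of length 1.17 Å at the transition state. The guess of 1.33 Å for H8-O1 lay 0.16 Å too long. The guess that H6 would move first did not hold: at the saddle point H6 is still mainly on N6, and the transfer of H8 is further along. The potential stands in for ωB97M-V with def2-TZVPD. A correction fitted to DFT on like steps lowered the energy of the saddle point by three tenths of a kcal/mol. Zero-point energy is missing from the electronic energies, while a hydrogen moves in this step.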